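I start where the forecaster started, with the two structures side by side: `O=c1o[cH:9][cH:3][cH:1][c:2]1C(F)(F)F.c1csc([C:7]#[CH:6])c1>>O=C1O[C@H:9]2[CH:3]=[CH:1][C@:2]1(C(F)(F)F)[C:7](c1cccs1)=[CH:6]2`. The forecaster's opening thought was that the ring carbons from C9 through C3 and C1 to C2 should add across the triple bond C7-C6. The step drawn here, read from left to right, is a Diels-Alder reaction of a 2-pyrone with an alkyne. Partner A is `O=c1o[cH:9][cH:3][cH:1][c:2]1C(F)(F)F`, which bears C1, C2, C3 and C9, and partner B is `[CH:6]#[C:7]c1cccs1`, which bears C6 and C7. I read the drawing next. C2 bears the trifluoromethyl group, and C9 sits on the ring oxygen. C7 bears the thienyl ring, and C6 is the terminal carbon. Two bonds form, C2-C7 and C9-C6.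

Now the reasoning from those structures. The forecaster reasoned that the lactone carbonyl and the trifluoromethyl group should make partner A the electron-poor diene. It reasoned that the thienyl ring should make partner B the electron-rich side. The forecaster expected C6 to be the nucleophilic end of the alkyne. It expected C9 to be the most electrophilic end of the diene. The forecaster concluded that C9-C6 should be the natural pairing and should be well formed at the transition state. It argued that C2-C7 should trail, since it joins two substituted carbons. The forecaster pictured C2-C7 as the stretched contact of the two. For the height, the forecaster reasoned that the pyrone must give up some ring stabilization. It assumed that the alkyne should be only modestly activated. It judged that the matched partners and the trifluoromethyl group should help. The forecaster concluded that overall progress should be intermediate and that the transition state should be central.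

I turn to the computed structure. Is this a true saddle point? It has a single imaginary frequency of 439i cm-1. I take the contact at C9 next. The optimised structure has a C9-C6 distance of 1.88 Å at the transition state. The forecast of 2.15 Å for C9-C6 was 0.27 Å too long. I go to the other contact. Here I read a C2-C7 distance of 3.10 Å. The forecast of 2.55 Å for C2-C7 was 0.55 Å too short. For scale, I look at the finished bicycle, which has a C9-C6 distance of 1.51 Å at the product end of the path and a C2-C7 distance of 1.56 Å.

Now the height. Before any energy, I fix the terms: energies are given in electronic energy at ωB97M-V/def2-TZVP//B3LYP-D3(BJ)/def2-SVP in the gas phase, unless something else is named, and a barrier is counted from the complex of the two partners. I begin with what each partner pays. Partner A pays an electronic distortion energy of partner A of 19.0 kcal/mol at B3LYP-D3(BJ)/def2-SVP in the gas phase. Partner B pays an electronic distortion energy of partner B of 10.5 kcal/mol at B3LYP-D3(BJ)/def2-SVP in the gas phase. Against those costs stands an electronic interaction energy of -15.4 kcal/mol between the two distorted partners at the transition state at B3LYP-D3(BJ)/def2-SVP in the gas phase. The 19.0 kcal/mol of electronic energy to distort partner A, the 10.5 kcal/mol of electronic energy to distort partner B and the electronic interaction energy of -15.4 kcal/mol between them add up to the barrier of 14.1 kcal/mol in electronic energy above the separated molecules at B3LYP-D3(BJ)/def2-SVP in the gas phase. I move to the number that the forecast spoke to. The step itself comes with a barrier in electronic energy above the complex of the two partners at ωB97M-V/def2-TZVP//B3LYP-D3(BJ)/def2-SVP in the gas phase that comes to 28.8 kcal/mol. The blind forecast of 23.0 kcal/mol for the barrier in electronic energy above the complex of the two partners at ωB97M-V/def2-TZVP//B3LYP-D3(BJ)/def2-SVP in the gas phase was 5.8 kcal/mol too low. The path ends with a reaction energy in electronic energy between the minima at the two ends of the path at ωB97M-V/def2-TZVP//B3LYP-D3(BJ)/def2-SVP in the gas phase that comes to -31.6 kcal/mol.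

One question remains: how far have the bonds come? The bond orders are of Wiberg's kind, in the IAO basis and the charges are IAO charges, at B3LYP-D3(BJ)/def2-SVP. The saddle point carries a bond order of 0.53 for C9-C6 at the transition state and a bond order of 0.10 for C2-C7. I check the old bonds as well. The ring of partner A shows a bond order of 1.43 for C1-C3, a bond order of 1.43 for C2-C1 and a bond order of 1.25 for C3-C9. Partner B shows a bond order of 2.29 for C7-C6. Back to the new bonds. C9-C6 has covered 53% of the way to its product bond order, and C2-C7 has covered 11% of the way to its product bond order. The imaginary mode comes next: C9-C6 makes up 95% of the stretching of the two forming bonds in the imaginary mode. On average the two forming bonds stand at 32% of their change in bond order at the transition state. The blind forecast that the transition state would be central does not hold: the transition state is early.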